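I have this step in front of me: `COc1ccc([C:8]#[N+:1][N-:7]C)cc1.CS[C:6]#[CH:9]>>COc1ccc(-[c:8]2[n:1][n:7](C)[cH:9][c:6]2SC)cc1`.

I start with the atoms. C8 carries a benzene ring, and that ring has a methoxy group opposite C8. N1 sits between C8 and N7 and carries no group of its own. N7 carries a methyl group. On the alkyne, C6 carries a methylthio group and C9 carries a hydrogen.

As drawn, from left to right, this step is a 1,3-dipolar cycloaddition of a nitrile imine to an alkyne.

Now I read the new bonds off the drawing. C8-C6 forms, and N7-C9 forms. So C8, N1, N7, C9 and C6 end up in a ring of five atoms, with the methylthio group on C6 and the aryl ring on C8.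

Next, the geometries. The saddle point and the minima on both sides were optimised at B3LYP-D3(BJ)/def2-SVP. Every other level is a single point on those geometries. Two questions are open for me. How much does the barrier differ from one level to the next? And how high is it at each level?

Energies are given in electronic energy at B3LYP-D3(BJ)/def2-SVP in the gas phase and a barrier is counted from the complex of the two partners, unless something else is named.

I take the shifts first, one level at a time.

Set against B3LYP-D3(BJ)/def2-SVP, PBE0-D3(BJ)/def2-SVP//B3LYP-D3(BJ)/def2-SVP moves the barrier, counted from the complex of the two partners, by 0.8 kcal/mol: the two values count as about the same; both barriers are in electronic energy in the gas phase.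

I keep that name and change its basis set.

Set against B3LYP-D3(BJ)/def2-SVP, PBE0-D3(BJ)/def2-TZVP//B3LYP-D3(BJ)/def2-SVP moves the barrier, counted from the complex of the two partners, by 0.2 kcal/mol: the two values count as about the same; both barriers are in electronic energy in the gas phase.

Now I leave that name for another one.

Set against B3LYP-D3(BJ)/def2-SVP, M06-2X/def2-TZVP//B3LYP-D3(BJ)/def2-SVP raises the barrier, counted from the complex of the two partners, by 3.3 kcal/mol; both barriers are in electronic energy in the gas phase.

One level remains.

Set against B3LYP-D3(BJ)/def2-SVP, ωB97X-D/def2-TZVP//B3LYP-D3(BJ)/def2-SVP raises the barrier, counted from the complex of the two partners, by 3.2 kcal/mol; both barriers are in electronic energy in the gas phase.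

That settles the first question, so I turn to the barriers themselves and keep the same order. My starting point is the geometry's own level, where the calculation finds a barrier of 6.8 kcal/mol at B3LYP-D3(BJ)/def2-SVP in the gas phase, in electronic energy, above the complex of the two partners. The first single point gives a barrier of 6.0 kcal/mol at PBE0-D3(BJ)/def2-SVP//B3LYP-D3(BJ)/def2-SVP in the gas phase, in electronic energy, above the complex of the two partners. With the other basis set I write down a barrier of 6.6 kcal/mol at PBE0-D3(BJ)/def2-TZVP//B3LYP-D3(BJ)/def2-SVP in the gas phase, in electronic energy, above the complex of the two partners. The next name brings a barrier of 10.1 kcal/mol at M06-2X/def2-TZVP//B3LYP-D3(BJ)/def2-SVP in the gas phase, in electronic energy, above the complex of the two partners. I close the list with a barrier of 10.0 kcal/mol at ωB97X-D/def2-TZVP//B3LYP-D3(BJ)/def2-SVP in the gas phase, in electronic energy, above the complex of the two partners.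

What about the two ends of the path? I keep the order once again. The geometry's own level has a -104.0 kcal/mol reaction energy at B3LYP-D3(BJ)/def2-SVP in the gas phase, in electronic energy, between the minima at the two ends of the path. The first single point has a -115.4 kcal/mol reaction energy at PBE0-D3(BJ)/def2-SVP//B3LYP-D3(BJ)/def2-SVP in the gas phase, in electronic energy, between the minima at the two ends of the path. Its partner with the other basis set has a -108.9 kcal/mol reaction energy at PBE0-D3(BJ)/def2-TZVP//B3LYP-D3(BJ)/def2-SVP in the gas phase, in electronic energy, between the minima at the two ends of the path. Then I note a -103.3 kcal/mol reaction energy at M06-2X/def2-TZVP//B3LYP-D3(BJ)/def2-SVP in the gas phase, in electronic energy, between the minima at the two ends of the path. The list ends with a -105.9 kcal/mol reaction energy at ωB97X-D/def2-TZVP//B3LYP-D3(BJ)/def2-SVP in the gas phase, in electronic energy, between the minima at the two ends of the path.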